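`COC(=O)[C:4](C)=[N+:5]=[N-:1].C1COC([C:7]#[CH:3])O1`

I have to make C4-C7 and N1-C3 in `COC(=O)[C:4](C)=[N+:5]=[N-:1].C1COC([C:7]#[CH:3])O1>>COC(=O)[C@@:4]1(C)[N:5]=[N:1][CH:3]=[C:7]1C1OCCO1`. As drawn, from left to right, this step is a 1,3-dipolar cycloaddition of a diazo compound to an alkyne. C4-N5 drops to a single bond. C7-C3 is drawn triple on the left and double on the right. Nothing on the drawing breaks outright.

Now the atoms, one at a time. C4 is the diazo carbon. It holds the methyl group and the ester group. N5 stands between C4 and N1 in a chain of three atoms. N5 carries the formal plus charge and N1 the formal minus charge. In the alkyne, C3 carries the hydrogen. C7 carries the ring with two oxygens, joined through the carbon between those oxygens. So C4 ends up bonded to C7, the carbon with that ring, and N1 ends up bonded to C3, the carbon with the hydrogen. The new ring holds C4, N5, N1, C3 and C7: five atoms. On the right, N5 and N1 are neutral and joined by a double bond. C4 then has four different neighbours: the methyl group, the ester group, N5 and C7. The ester group and the ring with two oxygens keep all their own bonds.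

That settles the drawing. I turn to the path. I fix my terms. Energies are given in electronic energy at B3LYP-D3(BJ)/def2-SVP in the gas phase and a barrier is counted from the complex of the two partners, unless something else is named. Bond orders are Wiberg bond orders in the IAO basis.

The atoms to watch are C4 and C7, and N1 and C3. 4% into the stretch of the path in which the bonds change, the electronic energy at B3LYP-D3(BJ)/def2-SVP in the gas phase stands at 11.8 kcal/mol above the complex of the two partners; C4-C7 is 2.62 Å long (bond order 0.06), N1-C3 is 2.53 Å long (0.07).

Where does the transition state lie? The transition state comes at 36% of the stretch of the path in which the bonds change. How high does it stand? The calculation finds a barrier that comes to 19.6 kcal/mol in electronic energy above the complex of the two partners at B3LYP-D3(BJ)/def2-SVP in the gas phase. Beside it stands a barrier that comes to 21.5 kcal/mol in electronic energy above the complex of the two partners at ωB97M-V/def2-TZVP//B3LYP-D3(BJ)/def2-SVP in the gas phase. Is this transition state early or late? Early or late is judged here by the bond orders: on average the two forming bonds have come 28% of their way at the transition state (early under 40%, late over 60%), which makes it early; the place on the way, in per cent of the stretch, is a second measure. The path runs in one stage.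

I look at C4-C7 and N1-C3 again. 98% into the stretch of the path in which the bonds change, the electronic energy at B3LYP-D3(BJ)/def2-SVP in the gas phase stands at 28.8 kcal/mol below the complex of the two partners; C4-C7 is 1.61 Å long (bond order 0.93), N1-C3 is 1.54 Å long (1.02). The path goes on beyond the point at 98% of that stretch: the energy there is still 11.8 kcal/mol above the minimum at the product end of the path. The calculation gives a reaction energy that comes to -40.6 kcal/mol in electronic energy between the minima at the two ends of the path at B3LYP-D3(BJ)/def2-SVP in the gas phase.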